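Bonds to make and break in `C[B:8](C)[CH2:3]/[CH:7]=[CH:5]/Oc1ccccc1>>C[B:8](C)[C@H:5](Oc1ccccc1)[CH:7]=[CH2:3]`: B8-C5 forms, B8-C3 breaks. As drawn, from left to right, this step is a 1,3-borotropic shift of an allylboron compound.

Spelled out without labels, the reactant is `CB(C)C/C=C/Oc1ccccc1` and the product is `C=C[C@@H](Oc1ccccc1)B(C)C`. Neither structure has a formal charge, and no atom enters or leaves, so the two are isomers.

Reactant first, for my own later use. Boron B8 carries two methyl groups, and its third bond goes to C3, a methylene carbon. C3 is bonded to C7, and C7 is joined to C5 by a double bond. C5 carries one hydrogen and the oxygen of a phenoxy group. The double bond is drawn trans: C3 and the phenoxy oxygen stand across it from each other.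

Now the product. B8 still carries its two methyl groups, but its third bond goes to C5. C5 keeps its hydrogen and its phenoxy group and stays bonded to C7. With boron added, C5 has four different groups on it and is a stereocentre, drawn with a defined configuration. C3 is now the methylene end of a terminal vinyl group.

Walking along the three carbons: C3-C7 rises to a double bond, and C7-C5 drops to a single bond. Boron leaves C3 and ends up on C5, two bonds along the chain.

Neighbour count, to check myself. C3 goes from boron and C7 to C7 alone. C5 goes from C7 and oxygen to C7, oxygen and boron. C7 keeps C3 and C5 as its neighbours. B8 has three carbon neighbours on both sides, with one of them swapped.

What the reacting atoms bear: C3 has two hydrogens on both sides, and C7 has one hydrogen on both sides. C5 is the one carbon of the three with a group other than hydrogen or boron, namely the phenoxy oxygen. So boron starts on a plain methylene carbon and ends on a carbon bearing oxygen. The two methyl groups stay on B8 throughout, the oxygen stays on C5, and the six-membered phenyl ring stays attached to that oxygen.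

Energies are electronic, at B3LYP-D3(BJ)/def2-SVP in the gas phase, counted from the minimum at the reactant end of the path; how far a bond has come means the share made of its change in Wiberg bond order between the path's two ends. 16.8 kcal/mol is the barrier, +3.3 kcal/mol the reaction energy. The saddle point in numbers: B8-C5 1.77 Å (bond order 0.63) and B8-C3 1.90 Å (bond order 0.53). On the mean the two forming and breaking bonds have come 57% of their way at the saddle point; the 135 steps of its class computed alike show a median of 54%, eight of ten between 49% and 59%: this step lies inside that span. Halved at the median of their reaction energies, +4.5 kcal/mol, these steps show a median of 52% at the saddle points of the less uphill half and of 54% in the other half: 2 points apart, the less uphill half the less far along, but step by step the tie is weak (a correlation of +0.49 between reaction energy and progress; under +0.50): in this class the two halves do not part clearly; this step is of the less uphill half. The 154 classes computed alike, cut in three by their median reaction energies: in the most downhill third (-108.0 kcal/mol to -35.0 kcal/mol) the classes' saddle points lie at a median of 26%, in the middle third at 39%, in the third at the uphill end (-10.0 kcal/mol to +38.3 kcal/mol) at 51%; this step's class, at +4.5 kcal/mol, is of the last third; for related steps textbooks know this direction, the more downhill the earlier the saddle point, as the Hammond postulate. A next step of this step's class has 5 points to allow for around the class's median: eight of ten or more of its steps keep within that.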